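In `[CH:7]#[CH:8].CC(C)C[S:6][OH:9]>>CC(C)C[S@@:6]([CH:8]=[CH2:7])=[O:9]` I have to make two bonds, C7-H9 and C8-S6, and break one, O9-H9. The step drawn here, read from left to right, is a syn addition of a sulfenic acid to an alkyne over five centres, giving the vinyl sulfoxide. Partner A is `[CH:7]#[CH:8]`, which bears C7 and C8, and partner B is `CC(C)C[S:6][OH:9]`, which bears H9, S6 and O9. Now I read the neighbours. S6 carries O9 and a branched four-carbon chain. H9 is bonded to O9. C7 and C8 each carry one hydrogen, and the bond between them is drawn triple on the left and double on the right, while S6-O9 goes from single to double. So H9 moves from O9 to C7, and S6 picks up C8.

I have three questions. How many stages does this take? How far has each bond come at the saddle point? What does the climb cost? I take them in turn. Along the path the bonds change in one stage.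

Next I look at the saddle point itself. The optimised structure has C7-H9 at 1.49 Å and C8-S6 at 2.34 Å and O9-H9 at 1.13 Å at the transition state. For scale, O9 holds H9 with an O9-H9 distance of 0.98 Å at the reactant end of the path, and C7 holds it with a C7-H9 distance of 1.10 Å at the product end of the path. C8 and S6 finish with a C8-S6 distance of 1.81 Å.

Distances alone leave me short of a measure of progress, so I switch to bond orders. For these, the bond orders are of Wiberg's kind, in the IAO basis, at B3LYP-D3(BJ)/def2-SVP. I begin with the two bonds to H9. Here C7-H9 has covered 34% of the way to its product bond order at the transition state, and O9-H9 has covered 35% of the way to its product bond order. I commit to that pair: O9-H9 and C7-H9 are about equally far along at the transition state. At sulfur, C8-S6 has covered 46% of the way to its product bond order at the transition state. Where between the two ends does the saddle point lie? On average the three forming and breaking bonds stand at 38% of their change in bond order, and this is an early transition state.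

What moves in the mode that crosses the saddle? I find a single imaginary frequency of 684i cm-1. Of the stretching of the three forming and breaking bonds in the imaginary mode, C7-H9 makes up 58%.

Which pairing of frontier orbitals has the narrower gap? The gap from the HOMO of partner A to the LUMO of partner B at B3LYP-D3(BJ)/def2-SVP, 7.9 eV, is larger than the gap from the HOMO of partner B to the LUMO of partner A at B3LYP-D3(BJ)/def2-SVP, 7.1 eV.

Now the energy. Here the level is ωB97M-V/def2-TZVP//B3LYP-D3(BJ)/def2-SVP in the gas phase, energies are told in electronic energy and a barrier is measured from the complex of the two partners, save where something else is named. What does it cost to bend each partner into shape? In the calculation, the electronic distortion energy of partner B at B3LYP-D3(BJ)/def2-SVP in the gas phase, 15.2 kcal/mol, is smaller than that of partner A, 18.1 kcal/mol. Against that cost stands an electronic interaction energy of -25.6 kcal/mol between the two distorted partners at the transition state at B3LYP-D3(BJ)/def2-SVP in the gas phase.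

How high is the climb? It comes out as an 18.2 kcal/mol barrier at ωB97M-V/def2-TZVP//B3LYP-D3(BJ)/def2-SVP in the gas phase, in electronic energy, above the complex of the two partners. Where does the step end? Computed, it closes with a -27.3 kcal/mol reaction energy at ωB97M-V/def2-TZVP//B3LYP-D3(BJ)/def2-SVP in the gas phase, in electronic energy, between the minima at the two ends of the path.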